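Start with the rings of `CC[CH2:1][C:3]([NH:2][c:6]1c(OS(=O)(=O)c2ccc(C)cc2)c2ccccc2n(C)c1=O)=[O:4]`, case A. A benzene ring is fused to a six-membered ring that holds a methylated nitrogen and a ring carbonyl. A further benzene ring, with a methyl group opposite its sulfur, hangs from that fused pair through a sulfonate ester. C6, the ring carbon that carries N2, stands between the ring carbonyl carbon and the carbon that bears the sulfonate oxygen.

Now the rings of `COC(=O)c1ccs[c:11]1[NH:9][C:7]([CH2:8]CSc1ccc(Br)cc1)=[O:10]`, case B. A five-membered thiophene ring carries a methyl ester on one carbon, and the neighbouring carbon, C11, sits beside the ring sulfur and carries N9. A benzene ring with a bromine opposite its sulfur lies at the far end of the side chain, joined to it through a thioether sulfur.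

Your question was: which of these two amides turns over the lower barrier?

In each the step is a rotation about the bond from carbon to nitrogen of an N-aryl amide.

The moving parts are alike in outline: a carbonyl carbon bears an oxygen, a methylene and an amide nitrogen, and that nitrogen bears one hydrogen and one ring carbon. They differ in their surroundings. In case A, N2 sits on the fused system, flanked by a ring carbonyl and a sulfonate-bearing carbon, and C3 carries a propyl chain through C1. In case B, N9 sits on the thiophene, flanked by ring sulfur and an ester-bearing carbon, and C7 carries, through C8, a two-carbon chain ending at the thioether.

Both energies and geometries rest on a neural network potential named OrbMol v2.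

Read each turn by asking which group on nitrogen faces the carbonyl oxygen. Take case A first.

C6 and H2 of case A trade places: C6 is on the side of O4 in the first minimum, H2 in the second minimum. C3-N2 of case A is 1.38 Å in the first minimum, 1.45 Å at the saddle and 1.39 Å in the second minimum. C1-C3 of case A turns as well on the way.

Now take the thiophene amide.

In the first minimum C11 of case B stands on the side of O10, and in the second minimum H9 does. In the first minimum C7-N9 of case B is 1.37 Å, at the transition state 1.45 Å, in the second minimum 1.38 Å. A turn about C11-N9 of case B comes with the motion. C7-C8 of case B turns as well on the way.

OrbMol v2 stands in for ωB97M-V with def2-TZVPD.

Now for the energies.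

Gas-phase electronic energy is meant, measured from the starting form.

The turning passes over a 12.6 kcal/mol barrier for case A and a 19.2 kcal/mol barrier for case B.

Each barrier comes from one starting conformer only.

The second minimum of case A sits 3.1 kcal/mol above the first.

Each molecule has one located transition state here, and others may exist.

The end of case B lies 8.1 kcal/mol above the start.

Case A passes over a barrier 6.6 kcal/mol lower than that of case B.

Go back to the drawings for a moment: the ring on nitrogen and the chain on the carbonyl carbon both vary between the two.

These are different molecules, so a gap in barrier need not come from the axis alone.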